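`COc1ccc([C-:7]([CH:3]=[CH2:8])[N+:4]#[C:1]C)cc1>>COc1ccc([C:7]2=[CH:3][CH2:8][C:1](C)=[N:4]2)cc1`

`C[C:1]#[N+:4][C-:7](F)[CH:3]=[CH2:8]>>C[C:1]1=[N:4][C:7](F)=[CH:3][CH2:8]1`

As drawn, from left to right, either reaction is a 1,5-electrocyclisation of a C-vinyl nitrile ylide.

The 4-methoxyphenyl member and the fluoro member share one skeleton: a three-atom unit C1, N4, C7 with a methyl group on C1, and a vinyl group on C7, made up of C3 and its terminal methylene carbon C8. In each reactant, C1 is triple-bonded to N4, N4 carries a formal positive charge and C7 a formal negative charge. The five atoms C1, N4, C7, C3 and C8 form an open chain, and the reaction joins its two ends: the new bond C1-C8 forms, and no atom is detached. C7-C3 rises to a double bond and C3-C8 drops to a single bond, while the triple bond C1-N4 of the reactant is drawn as a double bond in the product. One group differs: the 4-methoxyphenyl member carries a 4-methoxyphenyl ring on C7, and the fluoro member carries a fluorine atom there. C7 is an end of C7-C3 and is no end of the new bond C1-C8; N4 and C3 separate it from C1 and C8. Each product is a neutral five-membered ring of C7, C3, C8, C1 and N4, with C8 as its methylene carbon.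

The numbers compared are electronic energies in the gas phase; both members' barriers are counted from the reactant at its lowest located minimum; the geometries come from B3LYP-D3(BJ)/def2-SVP for both levels; which barrier is the lower is said only for gaps over 1.0 kcal/mol. The 4-methoxyphenyl member's barrier stands at 12.1 kcal/mol and the fluoro member's at 13.2 kcal/mol at B3LYP/def2-SVP; between the two lies a gap of 1.1 kcal/mol, the 4-methoxyphenyl member being the lower. At B3LYP-D3(BJ)/def2-SVP the barrier is 11.3 kcal/mol for the 4-methoxyphenyl member and 11.6 kcal/mol for the fluoro member: 0.3 kcal/mol apart, and so too close to call. Going from B3LYP/def2-SVP to B3LYP-D3(BJ)/def2-SVP, the barrier of the 4-methoxyphenyl member moves by -0.8 kcal/mol, that of the fluoro member by -1.6 kcal/mol; with its sign, as the fluoro member's barrier less the 4-methoxyphenyl member's, the gap reads +1.1 kcal/mol and then +0.3 kcal/mol: a move of 0.8 kcal/mol. For the 112 pairs counted in this class, which 98 reactions make up, the median size of a barrier's move is 1.1 kcal/mol, that of a gap's move 0.4 kcal/mol; 0.8 kcal/mol or less holds for eight of ten gaps; the order that is called at B3LYP/def2-SVP, in 61 pairs, stands at B3LYP-D3(BJ)/def2-SVP in 47, is turned round in none and is too close to call in 14; the count holds this pair too. With a further pair of the class in view, carry the gap over from B3LYP/def2-SVP to B3LYP-D3(BJ)/def2-SVP unchanged and allow 0.8 kcal/mol, which covers eight cases of ten; a single barrier is another matter: its median move, 1.1 kcal/mol, is at least twice the gap's, 0.4 kcal/mol; these numbers are on the change of level alone, not on how true either level is. With 0.8 kcal/mol, the move of this pair's gap lies within the 0.8 kcal/mol that eight of ten keep; the order of the two is called at B3LYP/def2-SVP and too close to call at B3LYP-D3(BJ)/def2-SVP.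

How often such an estimate holds was counted on some computed cases of the class; for further cases it may hold less often.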